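On the board we have `COC(=O)[C:9](C(C)=O)=[N+:5]=[N-:7].C/[CH:6]=[CH:1]\[N+](=O)[O-]>>COC(=O)[C@@:9]1(C(C)=O)[N:5]=[N:7][C@@H:6](C)[C@H:1]1[N+](=O)[O-]`. The forecaster thought that both new bonds would form in one transition state and to very different extents. The step drawn here, read from left to right, is a 1,3-dipolar cycloaddition of a diazo compound to an alkene. Partner A is `COC(=O)[C:9](=[N+:5]=[N-:7])C(C)=O`, which bears N5, N7 and C9, and partner B is `C/[CH:6]=[CH:1]\[N+](=O)[O-]`, which bears C1 and C6.

Let us read the drawing slowly before we go on. C9 bears the ester group and the acetyl group, C1 bears the nitro group, and C6 bears the methyl group. C9-C1 forms and N7-C6 forms, and a five-membered ring closes with N5 and N7 inside it. C1-C6 drops to a single bond, and C9-N5 drops to a single bond.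

Now we walk through the reasoning that came from these structures alone. The forecaster reasoned that the two carbonyl groups on C9 would leave the dipole electron-poor. It argued that C9 would be deactivated at its carbon end, since that carbon would become fully substituted in the ring. The forecaster assumed that the lowest empty orbital of partner B would be concentrated on C6. It judged that C6 would be the natural site of attack for a nucleophile. The forecaster mistook N7 for the more available nucleophilic end of the dipole, though the nucleophilic end of a diazo compound is the carbon, here C9. The forecaster concluded that N7-C6 should be the more developed bond at the transition state and that C9-C1 should stay the longer one. For the energy, the forecaster reasoned that both partners would be electron-poor and that the orbital match should be mediocre. It expected some help from partial charge building up at C1 next to the nitro group. The forecaster pictured ring formation as strongly exothermic and expected a transition state that would be central overall, neither reactant-like nor product-like.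

We turn to the optimised saddle point, and we take its geometry before any energy. What sort of point do we have here? We find a single imaginary frequency of 478i cm-1. Along the path the bonds change in one stage. N7-C6 makes up 57% of the stretching of the two forming bonds in the imaginary mode, and C9-C1 makes up 43% of the stretching of the two forming bonds in the imaginary mode.

How long are the two forming bonds at this point? We begin on the nitrogen side of the ring, where the optimised structure has N7-C6 measuring 1.95 Å at the transition state. The forecast of 2.10 Å for N7-C6 came out 0.15 Å too long, which counts as a hit. On the carbon side the same structure has C9-C1 measuring 2.21 Å. The forecast of 2.40 Å for C9-C1 came out 0.19 Å too long. For scale, we write beside these N7-C6 measuring 1.48 Å at the product end of the path and C9-C1 measuring 1.55 Å.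

Lengths are one view of the bonding, and we want a second one. Here the bond orders are of Wiberg's kind, in the IAO basis and the charges are IAO charges, at B3LYP-D3(BJ)/def2-SVP. In the forming ring the calculation has N7-C6 with a bond order of 0.49 at the transition state and C9-C1 with a bond order of 0.37. What of the bonds that were present from the start? For those we read C9-N5 with a bond order of 1.20, C1-C6 with a bond order of 1.35 and N5-N7 with a bond order of 2.22. Let us put the forming bonds on a scale from reactant to product. N7-C6 has covered 50% of the way to its product bond order, and C9-C1 has covered 39% of the way to its product bond order. On average the two forming bonds stand at 45% of their change in bond order. As for the look of the saddle point, the blind forecast that the transition state would be central holds: this is a central transition state.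

That leaves the energy of the step. Energies are given in enthalpy at ωB97M-V/def2-TZVP//B3LYP-D3(BJ)/def2-SVP in the gas phase and a barrier is counted from the complex of the two partners, unless something else is named. We begin with the frontier orbitals of the two molecules, where we note the HOMO of partner A at -7.2 eV at B3LYP-D3(BJ)/def2-SVP and the LUMO of partner B at -2.5 eV at B3LYP-D3(BJ)/def2-SVP, then the HOMO of partner B at -8.0 eV at B3LYP-D3(BJ)/def2-SVP and the LUMO of partner A at -2.3 eV at B3LYP-D3(BJ)/def2-SVP. The gap from the HOMO of partner A to the LUMO of partner B at B3LYP-D3(BJ)/def2-SVP, 4.7 eV, is smaller than the gap from the HOMO of partner B to the LUMO of partner A at B3LYP-D3(BJ)/def2-SVP, 5.7 eV. Across the whole step the calculation arrives at a reaction energy of -8.9 kcal/mol at ωB97M-V/def2-TZVP//B3LYP-D3(BJ)/def2-SVP in the gas phase, in enthalpy, between the minima at the two ends of the path. We can also split the climb into what the partners pay and what they get back. The 30.0 kcal/mol of electronic energy to distort partner A, the 13.9 kcal/mol of electronic energy to distort partner B and the electronic interaction energy of -28.4 kcal/mol between them add up to the barrier of 15.5 kcal/mol in electronic energy above the separated molecules at B3LYP-D3(BJ)/def2-SVP in the gas phase. How high is the pass that we came for? Its height is a 27.6 kcal/mol barrier at ωB97M-V/def2-TZVP//B3LYP-D3(BJ)/def2-SVP in the gas phase, in enthalpy, above the complex of the two partners. The blind forecast of 22.0 kcal/mol for the barrier in enthalpy above the complex of the two partners at ωB97M-V/def2-TZVP//B3LYP-D3(BJ)/def2-SVP in the gas phase came out 5.6 kcal/mol too low.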